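For the step `CC(C)/[CH:9]=[S+:8]/[O-:2].CCO[C:6](C)=[CH2:1]>>CCO[C@@:6]1(C)[O:2][S:8][C@@H:9](C(C)C)[CH2:1]1`, which bonds change, how far is the barrier corrected, and what margin does a further step of the class need?

The bonds change in a ring of five reacting atoms at the saddle point: C9, S8, O2, C6 and C1. The shape of this transition state is exo. Endo and exo go by the alkene's methyl group here, and not by its ether group. As drawn, from left to right, this step is a 1,3-dipolar cycloaddition of a sulfine (a thiocarbonyl oxide) to an alkene. This sulfine has two forms, and this step starts from the one with the larger group on carbon across from the oxygen; its barrier and reaction energy count from that form alone.

In the sulfine, C9 carries one hydrogen and an isopropyl group and is doubly bonded to S8. S8 bears a formal positive charge and is bonded to O2, which bears a formal negative charge. The alkene has a terminal methylene, C1, doubly bonded to C6, and C6 carries an ethoxy group and a methyl group. Two bonds form: C9-C1 joins the sulfine carbon to the methylene end, and O2-C6 joins the sulfine oxygen to the substituted alkene carbon. C9-S8 drops to a single bond, and C1-C6 drops to a single bond. The product is a saturated ring in which S8 and O2 carry no formal charge. In it, C6 bears O2 beside its ethoxy and methyl groups, C9 bears C1 beside its hydrogen and isopropyl group, and both carbons are drawn as stereocentres.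

The two barriers are taken from the separated molecules; one level serves throughout, B3LYP-D3(BJ)/def2-SVP, for geometries and harmonic frequencies too; free energies are for ideal gases at 1 atm each, 298.15 K; in this class two molecules meet at the saddle point. A free energy of activation holds more than the electronic barrier: the changes in zero-point energy and thermal enthalpy, and the entropy change times minus the temperature. This step's barrier goes from 3.1 kcal/mol in electronic energy to 17.6 kcal/mol in free energy: by +14.5 kcal/mol. Two molecules become one unit at the saddle point, so free motion turns into vibration: the entropy term alone comes to +13.6 kcal/mol. Over 491 counted steps of the class: a median correction of +14.9 kcal/mol, +14.0 kcal/mol to +15.8 kcal/mol for four in five; this step's correction lies inside that range. For a further step of the class: its electronic barrier plus 14.9 kcal/mol, margin 0.9 kcal/mol: enough in at least four of five counted steps. The rule's answer for this step is 18.0 kcal/mol, the calculated barrier 17.6 kcal/mol; they part by 0.4 kcal/mol: inside the margin. Oxidised sulfur needs a larger basis than def2-SVP. This step's electronic barrier is better taken from ωB97M-V/def2-TZVP, which on the same geometries gives 15.0 kcal/mol.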